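Start with what the drawings show, and with nothing else. In `O=[C:1]=[CH:9]Br.COC[CH:6]=[O:3]>>COC[C@H:6]1[C@@H:9](Br)[C:1](=O)[O:3]1` and in `O=[C:1]=[CH:9]F.COC[CH:6]=[O:3]>>COC[C@H:6]1[C@@H:9](F)[C:1](=O)[O:3]1` the aldehyde partner is identical. It carries a methoxymethyl group on C6. The ketene partner carries one halogen atom on C9: bromine in the bromo member, fluorine in the fluoro member. That is the one change. Two bonds form, C9-C6 and C1-O3. C9-C1 drops to a single bond, and C6-O3 drops to a single bond. The product is drawn with a four-membered ring. The varied group therefore stands directly on an atom that gains a bond, and that same atom is joined to C1, which gains a bond as well.

A sceptic wants several things established before speaking of any effect. What does the change of halogen do to the barrier? What happens at the transition state of each member? Where does each step end?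

The barrier comes before the rest, and it needs a convention: the level is ωB97M-V/def2-TZVP//B3LYP-D3(BJ)/def2-SVP in the gas phase and the energies are given in electronic energy, unless something else is named; a barrier is counted from the separated molecules. In the calculation, going from the fluoro member to the bromo member raises the barrier in electronic energy above the separated molecules at ωB97M-V/def2-TZVP//B3LYP-D3(BJ)/def2-SVP in the gas phase by 6.6 kcal/mol, from 11.6 kcal/mol to 18.2 kcal/mol.

The saddle points come next, with a second convention: by bond order is meant the Wiberg bond order in the IAO basis, by charge the IAO charge, at B3LYP-D3(BJ)/def2-SVP. Where on the path does each saddle point stand? The transition state is early in both members.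

How far have C9-C6 and C1-O3 come there, and how evenly are they changing? What charges do C6 and O3 carry? The two members are about the same in the mean share of their change in bond order that the two forming bonds have made, the charge on C6, the charge on O3 and the synchronicity, all at the transition state.

That leaves the two carbons of the ketene partner. What charge sits on C9, the atom that carries the halogen? The charge on C9 at the transition state of the fluoro member, -0.03 e, is more positive than that at the transition state of the bromo member, -0.39 e. And what sits on its neighbour? The charge on C1 at the transition state of the fluoro member, 0.42 e, is more negative than that at the transition state of the bromo member, 0.45 e.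

Now the far end of each step, once the ring has closed. The reaction energy in electronic energy between the separate, relaxed molecules of the two sides at ωB97M-V/def2-TZVP//B3LYP-D3(BJ)/def2-SVP in the gas phase for the bromo member, -38.1 kcal/mol, is higher than that for the fluoro member, -46.0 kcal/mol.

One question remains for a careful reader: what does the method used for the geometries give for the two barriers on its own? The barrier in electronic energy above the separated molecules at B3LYP-D3(BJ)/def2-SVP in the gas phase for the bromo member, 14.2 kcal/mol, is higher than that for the fluoro member, 7.8 kcal/mol.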